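This discussion starts at the reactant end of the path, where the two molecules carry the bonds they are drawn with: `C[N:8]=[N+:5]=[N-:2].CC(C)OC[C:7]#[CH:6]>>CC(C)OC[c:7]1[n:8](C)[n:5][n:2][cH:6]1`.

As drawn, from left to right, this step is a 1,3-dipolar cycloaddition of an azide to an alkyne.

The first molecule is a chain of three nitrogen atoms. N8 carries the methyl group and is drawn with a double bond to N5. N5 bears the formal positive charge and a second double bond, to N2, and N2 bears the formal negative charge at the open end of the chain. The second molecule is a terminal alkyne. C6 carries a hydrogen atom and is joined by a triple bond to C7. C7 carries a methylene group, which links through an ether oxygen to an isopropyl group.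

The drawing requires two new bonds, N8-C7 and N2-C6. The product as drawn holds a ring of five atoms. In that ring the methyl group on N8 and the methylene group on C7 stand on neighbouring atoms, and C6 keeps its hydrogen atom. N8-N5, N5-N2 and C7-C6 remain in the drawing as bonds of the ring. The discussion stays with this one path and these two molecules.

Two conventions apply to everything that comes next. Unless something else is named, an energy here is an electronic energy at B3LYP-D3(BJ)/def2-SVP in the gas phase and a barrier is counted from the complex of the two partners. Throughout, the charges are IAO charges and the bond orders are of Wiberg's kind, in the IAO basis.

Along the path, the pairs of atoms to look at are N8 with C7 and N2 with C6: at 1% of the stretch of the path in which the bonds change, the electronic energy at B3LYP-D3(BJ)/def2-SVP in the gas phase is 11.3 kcal/mol above the complex of the two partners, with N8-C7 at 2.47 Å (bond order 0.07), N2-C6 at 2.53 Å (0.07).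

Where does the transition state lie on the path? 31% of the stretch of the path in which the bonds change lies before the transition state. Judged by how far the bond changes have come at the transition state, 22% on average (under 40% early, over 60% late), the transition state is early; the per cent of the stretch says where it lies on the way, which is another measure. The path runs in one stage.

How high does the path climb? The climb comes out as an 18.0 kcal/mol barrier above the complex of the two partners, in electronic energy at B3LYP-D3(BJ)/def2-SVP in the gas phase. Beside that value stands a 21.7 kcal/mol barrier above the complex of the two partners, in electronic energy at ωB97M-V/def2-TZVP//B3LYP-D3(BJ)/def2-SVP in the gas phase.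

Then N8-C7 and N2-C6 are the bonds to look at again: at 49% of the stretch of the path in which the bonds change, the electronic energy at B3LYP-D3(BJ)/def2-SVP in the gas phase is 12.0 kcal/mol above the complex of the two partners, with N8-C7 at 2.01 Å (bond order 0.51), N2-C6 at 1.94 Å (0.60).

The path goes on beyond the point at 49% of that stretch: the energy there is still 82.8 kcal/mol above the minimum at the product end of the path. The calculation gives a reaction energy that comes to -70.8 kcal/mol between the minima at the two ends of the path, in electronic energy at B3LYP-D3(BJ)/def2-SVP in the gas phase.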